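The forecaster had the structures, the bonds that change, the level and the medium in front of it, and it had no number from the calculation. The reaction as drawn is `[C@@]([NH2+:7]CCC)([O-:6])([C@]1(C(C=O)=C[C@H]([C@@H]2[C@]1(C)CCCC2(C)C)OC(/C=C/C=C/C=C/C)=O)O)OCC(F)(F)F.c1cc[nH:9][c:2](c1)=[O:8]>>[NH:7]([C@@](OCC(F)(F)F)([OH:6])[C@]1(C(C=O)=C[C@@H](OC(=O)/C=C/C=C/C=C/C)[C@H]2C(C)(CCC[C@]12C)C)O)CCC.c1cc[c:2]([n:9]c1)[OH:8]`. The step is a proton relay by way of 2-pyridone which converts a zwitterionic tetrahedral adduct into the neutral one. The substrate, `C(=C\C=C\C)/C=C/C(O[C@H]1[C@H]2C(CCC[C@]2(C)[C@@](C(C=O)=C1)(O)[C@@]([NH2+:7]CCC)([O-:6])OCC(F)(F)F)(C)C)=O`, carries a formal negative charge on O6 and a formal positive charge on N7, the atom that bears H7. The pyridone, `[c:2]1([nH:9]cccc1)=[O:8]`, has H9 on its ring nitrogen N9 and the oxygen O8 on C2. Between the two sides, O6-H9 and H7-O8 form, while N7-H7 and N9-H9 break, and O8-C2 becomes single.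

The forecaster reasoned that the separated charges on O6 and N7 would be poorly stabilised in the gas phase. It judged that O6 would remain far more basic than N9. It reasoned that O8 should gain electron density as H9 leaves and should accept the acidic proton H7. Both transfers should then be pushed in the same direction. The forecaster pictured a reactant with N9-H9 and N7-H7 both stretched, held in a shallow well. Thermal and zero-point corrections should shrink the barrier further because the stretching mode would be lost at the saddle point. The forecaster concluded with a single figure for the free-energy barrier. It expected H9 to be roughly shared at the saddle point and to lean toward O6, since the pull of the alkoxide should be the strongest driving force. It expected H7 to have moved only partway from N7, since N7-H7 should be elongated in the reactant by its strong contact with O8. It concluded with a length for O6-H9 and one for N7-H7.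

Barriers start from the minimum on the reactant side, in gas-phase free energy (Grimme's treatment of low modes, at 298 K and 1 atm); in that minimum the molecules form a single complex. Both energies and geometries come from OrbMol v2, which is a neural network potential. The step as drawn has a -1.4 kcal/mol reaction energy from one end of the path to the other, the products lying together as one complex. The reactants meet a 2.3 kcal/mol barrier; the blind guess of 2.0 kcal/mol for the barrier came out 0.3 kcal/mol too low. Only one starting conformer and arrangement of the partners was followed.

Take H9, the proton that the pyridone gives up. The calculation yields N9-H9 at 1.04 Å in the path's first minimum, set beside N9-H9 measuring 1.34 Å at the transition state. The bond on the other side of this proton is O6-H9 measuring 1.15 Å in the transition state; the forecast of 1.20 Å for O6-H9 lay 0.05 Å too long. Its counterpart in the neutral adduct is O6-H9 measuring 1.00 Å at the path's product end. Bond orders are Wiberg's, taken from GFN2-xTB. The two bonds around H9 carry a bond order of 0.37 for N9-H9 at the saddle and a bond order of 0.50 for O6-H9. The pyridone ring contributes a bond order of 1.35 for O8-C2.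

The other proton is H7. Its new partner O8 appears with a bond order of 0.25 for H7-O8 and H7-O8 measuring 1.40 Å at the saddle point. In the hydroxypyridine the same bond has H7-O8 at 1.00 Å at the end of the path. H7-O8 in the transition state, 1.40 Å, is longer than O6-H9, 1.15 Å. The bond that H7 leaves carries a bond order of 0.62 for N7-H7 at the saddle point. Its length appears as N7-H7 measuring 1.05 Å in the path's first minimum, set beside N7-H7 of length 1.14 Å in the transition state. The forecast of 1.20 Å for N7-H7 lay 0.06 Å too long. The potential aims to copy ωB97M-V/def2-TZVPD. A fit to DFT on like steps lowered the energy of the saddle point by three tenths of a kcal/mol. Not drawn is a hydrogen bond at the start and at the transition state, from a hydroxyl hydrogen of the substrate to O6.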